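`C/[N+:9]([CH2-:6])=[CH:2]\C.C/[CH:1]=[CH:4]\CC#N`
`C/[N+:9]([CH2-:6])=[CH:2]\[C:7](C)=O.C/[CH:1]=[CH:4]\CC#N`

One group differs between these two reactions: C2 carries a methyl group in the methyl member and an acetyl group, bound through its carbonyl carbon C7, in the acetyl member. The methyl member is drawn in full as `C/[N+:9]([CH2-:6])=[CH:2]\C.C/[CH:1]=[CH:4]\CC#N>>C[N:9]1[CH2:6][C@@H:4](CC#N)[C@@H:1](C)[C@H:2]1C`. The acetyl member starts instead from `[CH2-:6]/[N+:9](C)=[CH:2]/[C:7](C)=O`, with the same alkene `C/[CH:1]=[CH:4]\CC#N`. Reading the drawing, N9 is the middle atom of the dipole, with C2 and C6 at its two ends. The alkene carbons C1 and C4 receive those ends: C2-C1 forms, C6-C4 forms, C1-C4 and C2-N9 each drop to a single bond, and the product holds a ring of five atoms. The changed group stands on an atom that gains a bond.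

What has to be known before anything can be said about it? How high is the barrier with each group? How far has each new bond come at the transition state, and does the bond at the changed carbon behave like the one at the other end? Where does each reaction end?

The setting, unless another is named: electronic energy, ωB97M-V/def2-TZVP//B3LYP-D3(BJ)/def2-SVP, the gas phase, with a barrier measured from the separated molecules. Now the barrier with each group: in the calculation, from the acetyl member to the methyl member the barrier in electronic energy above the separated molecules at ωB97M-V/def2-TZVP//B3LYP-D3(BJ)/def2-SVP in the gas phase goes down by 7.7 kcal/mol, from 3.3 kcal/mol to -4.4 kcal/mol.

What shape does the transition state have? The methyl member's transition state is endo, and the acetyl member's is endo, with the acetyl carbonyl group turned s-cis to the reacting C2-N9 double bond. To judge how far bonds have moved, a scale is needed: the bond orders are of Wiberg's kind, in the IAO basis, at B3LYP-D3(BJ)/def2-SVP. The group stands on C2. The bond to ask about next is C2-C1. In the computed transition states, the share of its change in bond order that C2-C1 has made at the transition state of the methyl member, 19%, is smaller than that at the transition state of the acetyl member, 27%. Does the other end, C6-C4, answer in kind? For that bond, the share of its change in bond order that C6-C4 has made at the transition state of the acetyl member, 37%, is larger than that at the transition state of the methyl member, 19%. How do the two bonds of the methyl member stand to each other? There, at the transition state of the methyl member, C2-C1 and C6-C4 are about equally far along. For the two new bonds as a pair, the mean share of their change in bond order that the two forming bonds have made at the transition state of the methyl member, 19%, is smaller than that at the transition state of the acetyl member, 32%. How evenly do they change? By the calculation, the synchronicity at the transition state of the methyl member, 1.00, is larger than that at the transition state of the acetyl member, 0.84. And where on the path do the two transition states stand? The transition state is early in both members.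

On the product side, the reaction energy in electronic energy between the separate, relaxed molecules of the two sides at ωB97M-V/def2-TZVP//B3LYP-D3(BJ)/def2-SVP in the gas phase for the methyl member, -78.0 kcal/mol, is lower than that for the acetyl member, -61.1 kcal/mol. Does the order of the two barriers hang on the level of theory? The calculation has it that the barrier in electronic energy above the separated molecules at B3LYP-D3(BJ)/def2-SVP in the gas phase for the acetyl member, -0.7 kcal/mol, is higher than that for the methyl member, -7.9 kcal/mol.

Does the share of C6-C4 go along with the barrier here?

In this pair the lower barrier in electronic energy above the separated molecules at ωB97M-V/def2-TZVP//B3LYP-D3(BJ)/def2-SVP in the gas phase goes with the smaller share of its change in bond order that C6-C4 has made at the transition state.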